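Read from left to right, `C[Si:4](C)(c1c(F)c(F)c(F)c(F)c1F)[CH2:7][C:6]#[N:9]>>C[Si:4](C)(c1c(F)c(F)c(F)c(F)c1F)[N:9]=[C:6]=[CH2:7]` asks for one bond to be made and one to be broken: Si4-N9 forms and Si4-C7 breaks. On the drawn structures, C7-C6 rises to a double bond, and C6-N9, drawn triple on the left, is drawn double on the right. The two methyl groups and the pentafluorophenyl ring stay on Si4 on both sides. As drawn, from left to right, this step is a 1,3 shift of silicon from carbon to nitrogen in alpha-silyl nitriles.

What has to be known before anyone can quote "the barrier" of this step? Which kind of energy is meant? From which starting point is it counted? Which level of theory supplies it? Each of these needs an answer before a figure means anything. The level is ωB97M-V/def2-TZVP//B3LYP-D3(BJ)/def2-SVP in the gas phase, the energies are given in electronic energy and a barrier is counted from the reactant at its lowest located minimum, unless something else is named. For the passage from `C[Si](C)(CC#N)c1c(F)c(F)c(F)c(F)c1F` to `C=C=N[Si](C)(C)c1c(F)c(F)c(F)c(F)c1F`, the calculation gives a barrier that comes to 52.6 kcal/mol above the reactant at its lowest located minimum, in electronic energy at ωB97M-V/def2-TZVP//B3LYP-D3(BJ)/def2-SVP in the gas phase.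

Is that bare figure the one to trust, once the molecule is allowed to vibrate? Zero-point energy is the vibrational energy that a molecule keeps even in its lowest vibrational state. With that term included, the step shows a barrier that comes to 51.0 kcal/mol above the reactant at its lowest located minimum, in electronic energy with zero-point energy at ωB97M-V/def2-TZVP//B3LYP-D3(BJ)/def2-SVP in the gas phase. The same comparison can be made on the geometries' own footing: at B3LYP-D3(BJ)/def2-SVP in the gas phase, electronic energy with zero-point energy in place of electronic energy lowers the barrier, counted from the reactant at its lowest located minimum, by 1.6 kcal/mol.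

What does enthalpy make of it? The saddle point carries a barrier that comes to 50.8 kcal/mol above the reactant at its lowest located minimum, in enthalpy at ωB97M-V/def2-TZVP//B3LYP-D3(BJ)/def2-SVP in the gas phase. Once again, at B3LYP-D3(BJ)/def2-SVP in the gas phase, enthalpy in place of electronic energy lowers the barrier, counted from the reactant at its lowest located minimum, by 1.8 kcal/mol.

And free energy? The harmonic treatment yields a barrier that comes to 51.6 kcal/mol above the reactant at its lowest located minimum, in free energy (harmonic, 1 atm) at ωB97M-V/def2-TZVP//B3LYP-D3(BJ)/def2-SVP in the gas phase. For comparison, at B3LYP-D3(BJ)/def2-SVP in the gas phase, free energy (harmonic, 1 atm) in place of electronic energy moves the barrier, counted from the reactant at its lowest located minimum, by 1.0 kcal/mol: the two values count as about the same.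

Does the handling of the low modes matter? Treated after Grimme, they give a barrier that comes to 51.5 kcal/mol above the reactant at its lowest located minimum, in free energy (low modes after Grimme, 1 atm) at ωB97M-V/def2-TZVP//B3LYP-D3(BJ)/def2-SVP in the gas phase. Here too, at B3LYP-D3(BJ)/def2-SVP in the gas phase, free energy (low modes after Grimme, 1 atm) in place of electronic energy lowers the barrier, counted from the reactant at its lowest located minimum, by 1.1 kcal/mol.

What remains is the standard state. The two treatments then give a barrier that comes to 51.6 kcal/mol above the reactant at its lowest located minimum, in free energy (harmonic, 1 M) at ωB97M-V/def2-TZVP//B3LYP-D3(BJ)/def2-SVP in the gas phase and a barrier that comes to 51.5 kcal/mol above the reactant at its lowest located minimum, in free energy (low modes after Grimme, 1 M) at ωB97M-V/def2-TZVP//B3LYP-D3(BJ)/def2-SVP in the gas phase.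

A sceptic still has to ask what happens when the structures stay fixed and only the method for the energy is exchanged. The barrier in electronic energy above the reactant at its lowest located minimum in the gas phase, always with the saddle point and the minima on both sides as optimised at B3LYP-D3(BJ)/def2-SVP, comes to 54.8 kcal/mol at B3LYP-D3(BJ)/def2-SVP, 55.6 kcal/mol at B3LYP/6-31G(d), 54.2 kcal/mol at M06-2X/6-311+G(d,p), 50.8 kcal/mol at PBE0-D3(BJ)/def2-TZVP and 52.6 kcal/mol at ωB97M-V/def2-TZVP. Each alternative can then be held against the level that produced the geometries. For the smallest basis set in the series, from B3LYP-D3(BJ)/def2-SVP to B3LYP/6-31G(d)//B3LYP-D3(BJ)/def2-SVP the barrier, counted from the reactant at its lowest located minimum, moves by 0.8 kcal/mol: the two values count as about the same (this shift includes the effect of dropping the dispersion correction); both barriers are in electronic energy in the gas phase. Turning to the next method, from B3LYP-D3(BJ)/def2-SVP to M06-2X/6-311+G(d,p)//B3LYP-D3(BJ)/def2-SVP the barrier, counted from the reactant at its lowest located minimum, moves by 0.6 kcal/mol: the two values count as about the same; both barriers are in electronic energy in the gas phase. The remaining comparison runs the same way: from B3LYP-D3(BJ)/def2-SVP to PBE0-D3(BJ)/def2-TZVP//B3LYP-D3(BJ)/def2-SVP the barrier, counted from the reactant at its lowest located minimum, falls by 4.0 kcal/mol; both barriers are in electronic energy in the gas phase.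

Where does the step lead?

The path shows a reaction energy of 6.9 kcal/mol between the minima at the two ends of the path, in electronic energy at B3LYP-D3(BJ)/def2-SVP in the gas phase.

The step has a reaction energy of 8.0 kcal/mol between the minima at the two ends of the path, in electronic energy at ωB97M-V/def2-TZVP//B3LYP-D3(BJ)/def2-SVP in the gas phase.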